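How far along its path does the saddle point of this step lie, and does the step go with the others of its class?

Let us go through it piece by piece. Begin at the reactant end of the path, before any bond has started to change, with the reaction as drawn: `Clc1ccc([C:9]#[N+:4][S-:7])cc1.C1CC1[C:8]#[CH:6]>>Clc1ccc(-[c:9]2[n:4][s:7][cH:6][c:8]2C2CC2)cc1`. The step drawn here, read from left to right, is a 1,3-dipolar cycloaddition of a nitrile sulfide to an alkyne.

Take the left-hand molecule, `[S-:7][N+:4]#[C:9]c1ccc(Cl)cc1`. Its reacting chain has three atoms in a row: S7, N4 and C9. S7 carries the formal negative charge and stands at one end of the chain, bonded to N4 alone. N4 carries the formal positive charge and stands in the middle. C9 is the other end, joined to N4 by a bond drawn triple. C9 bears one substituent, a benzene ring with a chlorine atom para to the point of attachment.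

The partner is `[CH:6]#[C:8]C1CC1`. Its reacting atoms are C8 and C6, joined by a bond drawn triple. C8 bears a cyclopropyl group. That group is a ring of three carbon atoms. C6 is the terminal carbon of the alkyne and bears a hydrogen atom.

Now read across the arrow. C9-C8 forms, joining the aryl-bearing carbon of the nitrile sulfide to the cyclopropyl-bearing carbon of the alkyne. S7-C6 forms, joining the sulfur to the terminal carbon, which keeps its hydrogen. These are the two new bonds of the step. Nothing breaks outright: the three atoms of the chain stay bonded to one another, and so do C8 and C6. C9-N4 and C8-C6 are drawn triple on the left and are ring bonds on the right, and their bond order goes down from the reactant end to the product end.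

The product is `Clc1ccc(-[c:9]2[n:4][s:7][cH:6][c:8]2C2CC2)cc1`, and it holds a five-membered ring. Going round it, the ring runs C9, N4, S7, C6, C8 and back to C9. C9 still bears the chlorophenyl group, C8 the cyclopropyl group and C6 its hydrogen. C9 and C8 are neighbours in the ring, and C6 is the ring neighbour of S7.

Counted from the complex of the two partners, the energies are electronic, at B3LYP-D3(BJ)/def2-SVP in the gas phase; how far a bond has come is measured by the share made of its change in Wiberg bond order from end to end of the path. This step's barrier is 16.8 kcal/mol and its reaction energy -70.1 kcal/mol. At the saddle point C9-C8 measures 2.33 Å (bond order 0.23) and S7-C6 measures 2.65 Å (bond order 0.26). At the saddle point the two forming bonds have come 20% of their way on the mean; its class, 205 steps computed alike, has a median of 18%, with eight of ten from 16% to 20%: this step lies at the upper edge of that span, within a point of its end. Up to a reaction energy of -75.4 kcal/mol, their median, these steps make up the more downhill half, with saddle points at a median of 17%; the other half at 19%: in this class the bonds have come less far at the saddle points of the more downhill steps; this step is of the less downhill half. Taken class by class, 87 classes computed alike: the classes' saddle points lie at a median of 27% in the third with the most downhill median reaction energies (-107.9 kcal/mol to -31.5 kcal/mol), 39% in the middle third, 51% in the third at the uphill end (-9.5 kcal/mol to +39.7 kcal/mol); this step's class, at -75.4 kcal/mol, belongs to the first third; for related steps textbooks know this direction, the more downhill the earlier the saddle point, as the Hammond postulate. Within 2 points of the median of this step's class: there lie eight of ten or more of its steps, and so much a next step of the class has to allow for; less far the more downhill that next step is. This step's reaction energy is better taken from ωB97M-V/def2-TZVP, which on the same geometries gives -79.0 kcal/mol. At ωB97M-V/def2-TZVP the median reaction energy for this step's class would be about -83 kcal/mol in place of -75.4 kcal/mol.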